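In `C[N:7](C)[C:3](O)(O)[CH:1]=[CH2:8]>>C[N:7](C)[CH2:8][CH:1]=[C:3](O)O` the bond C8-N7 has to be made and the bond N7-C3 has to be broken. A class means here the same pattern of bonds that form, break or change their order, between the same elements; its members are steps of two public data sets, computed anew.

Start with the reactant, `[CH2:8]=[CH:1][C:3](O)(O)[N:7](C)C`: a chain of three carbons, C3, C1 and C8, with a double bond between C1 and C8. C3 is the saturated end. It carries no hydrogen, and its four neighbours are C1, N7 and the oxygens of two hydroxyl groups. N7 is a tertiary amine nitrogen with two methyl groups, and C3 is its third neighbour. C1 bears one hydrogen and stays bonded to C3 and C8 on both sides of the reaction. C8, the methylene end of the chain, bears two hydrogens. Nothing in the molecule has a formal charge.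

One molecule goes in and one comes out, with the same atoms, so this is an isomerisation and no partner enters. The dimethylamino group has to get from one end of the chain to the other: N7 lets go of C3 and takes up C8. Four bond changes belong to this. C8-N7 forms, N7-C3 breaks, C8-C1 drops to a single bond and C3-C1 rises to a double bond. At the saddle point the reacting atoms N7, C3, C1 and C8 form a ring of four atoms. The two methyl groups stay on N7, the two hydroxyl groups stay on C3, and every hydrogen stays on its atom.

New in `C[N:7](C)[CH2:8][CH:1]=[C:3](O)O` are the amine nitrogen on C8 and the double bond between C1 and C3, which leaves both hydroxyl groups on a doubly bonded carbon.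

On geometries from B3LYP-D3(BJ)/def2-SVP throughout: electronic energies in the gas phase, with barriers from the minimum at the reactant end of the path. Between B3LYP/def2-SVP and B3LYP-D3(BJ)/def2-SVP this step's barrier moves by -0.6 kcal/mol: from 60.8 kcal/mol to 60.2 kcal/mol. That move has a median of -0.4 kcal/mol in its class (181 steps computed alike) and runs from -1.1 kcal/mol to +0.1 kcal/mol in eight of ten: this step lies inside that span. The class's median move, -0.4 kcal/mol, is small: what counts on a next step of this class computed alike is the allowance: the barrier at B3LYP/def2-SVP with the median added came within 0.7 kcal/mol of the barrier at B3LYP-D3(BJ)/def2-SVP in eight of ten or more of these steps. For this step too the sum came within the allowance: 60.4 kcal/mol, 0.2 kcal/mol from its barrier at B3LYP-D3(BJ)/def2-SVP; with nothing added the two barriers lie 0.6 kcal/mol apart; this step is itself among the 181 steps counted. B3LYP-D3(BJ)/def2-SVP puts this step's barrier too low: on the same geometries ωB97M-V/def2-TZVP gives 68.2 kcal/mol.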